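Two bonds have to break in `C[C:7]1=[C:8](c2cccnc2)[CH2:3][O:2][S@:5](=O)[CH2:9]1>>C[C:7]([C:8](c1cccnc1)=[CH2:3])=[CH2:9].O=[S:5]=[O:2]`: C9-S5 and C3-O2. No new link joins atoms that stand apart in the drawing. The other changes run among bonds already there: C9-C7 rises to a double bond, C8-C3 rises to a double bond, C7-C8 drops to a single bond, and O2-S5 rises to a double bond.

Check that against the atoms, one at a time. The reactant holds a ring of six atoms, in the order C7, C8, C3, O2, S5, C9, and C7 and C8 share its one carbon-carbon double bond. A methyl group stands on C7, a pyridine ring on C8, and S5 carries a second oxygen outside the ring. Cut C9-S5 and C3-O2, and S5 leaves with both oxygens, while C9, C7, C8 and C3 remain as a chain of four carbons. As drawn, from left to right, this step is a retro-hetero-Diels-Alder loss of sulfur dioxide from a sultine to a diene.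

A drawing of the two ends settles nothing about the way between them. Two conventions need stating. Unless something else is named, barriers are counted from the minimum at the reactant end of the path and given in electronic energy, in the gas phase, at B3LYP-D3(BJ)/def2-SVP. The path computed for this step runs through the exo saddle point, though the endo one is lower in energy. By bond order is meant the Wiberg bond order in the IAO basis, by charge the IAO charge.

Start at the reactant end and look at C9-S5 and C3-O2. How much of each bond is left on the climb? In the calculation, the point at 24% of the stretch of the path in which the bonds change has an electronic energy at B3LYP-D3(BJ)/def2-SVP in the gas phase of 14.6 kcal/mol above the minimum at the reactant end of the path, with 2.21 Å for C9-S5 (bond order 0.57), 1.71 Å for C3-O2 (0.70).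

Where, then, is the top of the climb? The transition state lies at 40% of the stretch of the path in which the bonds change. How high is that top? The calculation gives a barrier that comes to 19.5 kcal/mol in electronic energy above the minimum at the reactant end of the path at B3LYP-D3(BJ)/def2-SVP in the gas phase. Beside it stands a barrier that comes to 24.9 kcal/mol in electronic energy above the minimum at the reactant end of the path at ωB97M-V/def2-TZVP//B3LYP-D3(BJ)/def2-SVP in the gas phase. Do the bond changes at that saddle point count as early or late? Judged by how far the bond changes have come at the transition state, 55% on average (under 40% early, over 60% late), the transition state is central; the per cent of the stretch says where it lies on the way, which is another measure.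

The path has a single stage. Does C3-O2 wait for C9-S5, or the other way round? Along the path C3-O2 and C9-S5 change together. At what point of the stretch is each of these two bonds half changed? C9-S5 is half changed at 38% of the stretch of the path in which the bonds change, and C3-O2 is half changed at 37% of that stretch.

Beyond the saddle point, what remains of C9-S5 and C3-O2? The calculation has it that the point at 50% of the stretch of the path in which the bonds change has an electronic energy at B3LYP-D3(BJ)/def2-SVP in the gas phase of 18.4 kcal/mol above the minimum at the reactant end of the path, with 2.40 Å for C9-S5 (bond order 0.31), 2.10 Å for C3-O2 (0.26). The path goes on beyond the point at 50% of that stretch: the energy there is still 11.5 kcal/mol above the minimum at the product end of the path. The computed step carries a 6.9 kcal/mol reaction energy in electronic energy between the minima at the two ends of the path at B3LYP-D3(BJ)/def2-SVP in the gas phase.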